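The ring of atoms in which the bonds change at the saddle point of `C[C:1](C)=[CH2:4].C[C:7](=O)[O:5]O>>C[C:7](=O)[C:1](C)(C)[CH2:4][O:5]O` has four atoms: C1, C4, O5 and C7.

What do the drawn structures say about these atoms? On the alkene side, C1 carries two methyl groups and a double bond to the methylene end C4. On the other side, C7 carries a methyl group and a carbonyl oxygen, and O5 links C7 to a hydroxyl group. Read across the arrow, C7-O5 breaks, C7-C1 forms and O5-C4 forms, while C1-C4 drops to a single bond. The acetyl group ends up on C1 and the hydroperoxy group on C4.

How high is the saddle point of this exchange? The saddle point and the minima on both sides were optimised at B3LYP-D3(BJ)/def2-SVP in the gas phase. Energies are given in electronic energy at B3LYP-D3(BJ)/def2-SVP in the gas phase, unless something else is named, and a barrier is counted from the separated molecules. For this step the calculation gives a barrier in electronic energy above the separated molecules at B3LYP-D3(BJ)/def2-SVP in the gas phase that comes to 53.6 kcal/mol.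

What comes out when the basis set stays and the name of the level changes to B3LYP/def2-SVP? A single point on the optimised structures yields a barrier in electronic energy above the separated molecules at B3LYP/def2-SVP//B3LYP-D3(BJ)/def2-SVP in the gas phase that comes to 60.8 kcal/mol. Set against B3LYP-D3(BJ)/def2-SVP, B3LYP/def2-SVP//B3LYP-D3(BJ)/def2-SVP raises the barrier, counted from the separated molecules, by 7.2 kcal/mol, both in electronic energy in the gas phase.

What does a single point at M06-2X/def2-TZVP give for these structures? Here the step has a barrier in electronic energy above the separated molecules at M06-2X/def2-TZVP//B3LYP-D3(BJ)/def2-SVP in the gas phase that comes to 61.4 kcal/mol. Set against B3LYP-D3(BJ)/def2-SVP, M06-2X/def2-TZVP//B3LYP-D3(BJ)/def2-SVP raises the barrier, counted from the separated molecules, by 7.7 kcal/mol, both in electronic energy in the gas phase.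

One level remains: what does ωB97M-V/def2-TZVP give? The single point there yields a barrier in electronic energy above the separated molecules at ωB97M-V/def2-TZVP//B3LYP-D3(BJ)/def2-SVP in the gas phase that comes to 59.7 kcal/mol. Set against B3LYP-D3(BJ)/def2-SVP, ωB97M-V/def2-TZVP//B3LYP-D3(BJ)/def2-SVP raises the barrier, counted from the separated molecules, by 6.1 kcal/mol, both in electronic energy in the gas phase.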